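`C/[N:9]=[C:1](\C(F)(F)F)[O:4][c:8]1ccccc1>>C[N:9]([C:1](C(F)(F)F)=[O:4])[c:8]1ccccc1`

`C/[N:9]=[C:1](\c1ccc(C#N)cc1)[O:4][c:8]1ccccc1>>C[N:9]([C:1](c1ccc(C#N)cc1)=[O:4])[c:8]1ccccc1`

The pair shown is made of two reactions of a single class: each time, from left to right as drawn, a Chapman rearrangement.

Both reactions are built on the same reacting core: a central carbon C1 bonded to O4 and N9, a methyl group on N9, and an unsubstituted phenyl ring whose ring carbon C8 is the atom that changes partner. On the left-hand side of each reaction stands an imidate: C1 is double-bonded to N9 and single-bonded to O4, and O4 carries the phenyl ring through C8. On the right-hand side stands a tertiary amide: C1 is a carbonyl carbon, and N9 carries the methyl group, the phenyl ring and the carbonyl carbon.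

The right-hand side has a bond that the left-hand side lacks, C8-N9, and the bond C8-O4 is gone. As drawn, C1-N9 drops to a single bond and O4-C1 rises to a double bond. These changes are the same in both reactions.

The one group that is changed stands on C1: a trifluoromethyl group in the trifluoromethyl member, a para-cyano-substituted phenyl ring in the 4-cyanophenyl member. On both sides of each reaction, this group is bonded directly to C1, an atom whose bonds change, and it is next to O4 and N9. In the 4-cyanophenyl member, the cyano group lies further off, at the ring position para to the carbon bonded to C1.

Neither kind of energy has structures of its own: structures and harmonic frequencies are those of B3LYP-D3(BJ)/def2-SVP; neither the level nor the medium changes: each number is a reaction energy at B3LYP-D3(BJ)/def2-SVP in the gas phase; a reaction energy is, for both members, the difference between the reactant and the product, each at its lowest located minimum, left-hand side subtracted from right-hand side; two reaction energies within 1.0 kcal/mol of each other are too close to call; otherwise the more negative one is named as the lower; each free energy is that of ideal gases at 1 atm and 298.15 K.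

The trifluoromethyl member has a reaction energy of -21.7 kcal/mol in electronic energy, the 4-cyanophenyl member one of -22.6 kcal/mol; neither is named as the lower, since 0.9 kcal/mol is too close to call.

The reaction energies in free energy are -20.8 kcal/mol (the trifluoromethyl member) and -22.3 kcal/mol (the 4-cyanophenyl member): the 4-cyanophenyl member is lower in reaction energy by 1.5 kcal/mol.

The difference, the 4-cyanophenyl member's reaction energy less the trifluoromethyl member's, is itself a reaction energy: that of a formal exchange, the 4-cyanophenyl member's reaction run forwards and the trifluoromethyl member's run backwards.

The shifts from electronic energy to free energy are +0.9 kcal/mol (the trifluoromethyl member) and +0.3 kcal/mol (the 4-cyanophenyl member); the difference reads -0.9 kcal/mol in electronic energy and -1.5 kcal/mol in free energy and so changes by 0.6 kcal/mol.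

From 132 reactions of this class 178 pairs were formed and counted: the median sizes are 1.0 kcal/mol for the shift of a reaction energy and 0.5 kcal/mol for the change of a difference; in eight pairs out of ten the change stays at 0.9 kcal/mol or less; of 67 pairs with a lower member in electronic energy, that member is still the lower in free energy in 55, the other one in none, and the call is too close in 12; this pair is one of the pairs counted for the class.

Given a further pair from this class, the difference in electronic energy is kept as the estimate in free energy, with 0.9 kcal/mol either way covering eight cases out of ten; the ranking is kept in 55 of 67 ranked pairs; one reaction energy alone shifts by 1.0 kcal/mol in the median, at least double the 0.5 kcal/mol of a difference; agreement between the two settings is counted; the accuracy of the harmonic treatment is a separate matter.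

Carried over unchanged, this pair's difference would be off by 0.6 kcal/mol, within the 0.9 kcal/mol allowed; the call is too close in electronic energy; in free energy the lower reaction energy belongs to the 4-cyanophenyl member.

How often such an estimate holds was counted on some computed cases of the class; for further cases it may hold less often.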